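`CS[C:2](=[S:4])[O:9][CH2:8][CH2:5]C1CCC1`

Read off the structures as drawn, a methylsulfanyl group sits on the thiocarbonyl carbon C2, and a cyclobutyl group sits on C5, the carbon next to the oxygen-bound methylene carbon C8: `CS[C:2](=[S:4])[O:9][CH2:8][CH2:5]C1CCC1>>CS[C:2]([SH:4])=[O:9].C1CC([CH:5]=[CH2:8])C1`. The step drawn here, read from left to right, is a Chugaev elimination.

The reactant `CS[C:2](=[S:4])[O:9][CH2:8][CH2:5]C1CCC1` is one neutral molecule. C2 bears three groups: the methylsulfanyl group, the doubly bonded sulfur S4 and the oxygen O9. O9 is singly bonded to both C2 and C8, and C8 is joined to C5. C5 carries two hydrogens, of which H5 is the one that moves, and its remaining bond goes to the cyclobutyl group. The reacting atoms are S4, C2, O9, C8, C5 and H5, and they run as a chain in that order through the drawn bonds, with S4 and H5 at its two ends. At the saddle point these atoms form a ring of six atoms.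

Two bonds break, H5-C5 and C8-O9, and one forms, H5-S4. C2-S4 drops to a single bond, while O9-C2 and C5-C8 each rise to a double bond. The cyclobutyl group is a ring of four carbons, and none of its bonds stands among those that change. Two molecules leave the step: `CS[C:2](=[O:9])[SH:4]`, a carbonyl compound whose sulfur S4 now bears a hydrogen, and `[CH2:8]=[CH:5]C1CCC1`, an alkene with the cyclobutyl group on C5 and a methylene end at C8.

Geometries from B3LYP-D3(BJ)/def2-SVP; on them electronic energies in the gas phase, barriers from the reactant at its lowest located minimum. -1.9 kcal/mol: by so much this step's barrier moves from M06-2X/def2-TZVP, 47.5 kcal/mol, to ωB97M-V/def2-TZVP, 45.6 kcal/mol. Eight of ten of the 73 steps of its class computed alike show a move between -2.0 kcal/mol and -1.1 kcal/mol, with a median of -1.6 kcal/mol: this step lies inside that span. The barrier at M06-2X/def2-TZVP with the class's median added came within 0.5 kcal/mol of the barrier at ωB97M-V/def2-TZVP in eight of ten or more of these steps: allow for as much on a next step of the class. This step's own sum, 45.9 kcal/mol, misses its barrier at ωB97M-V/def2-TZVP by 0.3 kcal/mol: within the allowance; taken as it is, the barrier at M06-2X/def2-TZVP misses that at ωB97M-V/def2-TZVP by 1.9 kcal/mol; this step is itself among the 73 steps counted.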